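The bonds that have to be made and broken can be read off the drawing of the step: `N#Cc1ccc([N:9]=[N+:2]=[N-:3])cc1.C[CH:6]=[CH2:4]>>C[C@H:6]1[N:3]=[N:2][N:9](c2ccc(C#N)cc2)[CH2:4]1`. As drawn, from left to right, this step is a 1,3-dipolar cycloaddition of an azide to an alkene. Two bonds form, N9-C4 and N3-C6. C4-C6, a double bond in the alkene, drops to a single bond, and N9-N2, a double bond in the azide, drops to a single bond. The azide partner is a benzene ring with a cyano group on one carbon and the azide chain on the opposite carbon. N9 is the nitrogen joined to that benzene ring, N2 is the middle nitrogen with the formal positive charge, and N3 is the end nitrogen with the formal negative charge. The alkene partner is propene: C6 carries the methyl group and one hydrogen, and C4 is the methylene end. The aryl-bearing N9 bonds to the methylene carbon C4, and the end nitrogen N3 bonds to the methyl-bearing carbon C6. The product is an uncharged five-membered ring of N9, N2, N3, C6 and C4, and C6 is a stereocentre, drawn as one of two mirror forms. A barrier is counted from the separated molecules; the level is B3LYP-D3(BJ)/def2-SVP throughout, and the kind of energy is electronic; the structures are the gas-phase ones throughout, and a solvent model is laid on them in single-point calculations. In the gas phase this step's barrier is 13.1 kcal/mol; in a conductor-like polarizable continuum model of toluene it is 13.6 kcal/mol; that makes a shift of +0.5 kcal/mol. With 759 steps of this class counted, the barrier shifts by a median of +0.9 kcal/mol, in eight of ten steps by +0.4 kcal/mol to +1.6 kcal/mol; this step, itself counted, lies within that span. Should a further step of the class come up, add 0.9 kcal/mol to the value in the gas phase, and the result estimates that step's barrier in the conductor-like model of toluene; that estimate has a margin of 0.7 kcal/mol, the farthest that the span runs from its median; the margin is on the shift alone, not on how true the continuum model is; with 0.7 kcal/mol of margin on 0.9 kcal/mol, eight cases of ten share the sign of the shift, while its size runs from +0.4 kcal/mol to +1.6 kcal/mol. Worked through for this step, 13.1 kcal/mol plus 0.9 kcal/mol equals 14.0 kcal/mol; the calculation in the conductor-like model of toluene gives 13.6 kcal/mol, a distance of 0.4 kcal/mol, inside the margin; without the 0.9 kcal/mol of the rule the gap is 0.5 kcal/mol.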